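At the reactant end of the path every bond stands as drawn in this reaction: `C[C:6]1=[CH:10][CH2:1][CH2:7][CH:2]=[C:8]1F.Cl[C:3]#[CH:13]>>C[c:6]1[cH:10][cH:1][cH:7][cH:2][c:8]1F.Cl[CH:3]=[CH2:13]`.

The step drawn here, read from left to right, is a transfer of two hydrogens from a cyclohexadiene to an alkyne, drawn as one step.

The six-membered ring of `C[C:6]1=[CH:10][CH2:1][CH2:7][CH:2]=[C:8]1F` carries a methyl group on C6 and a fluorine on C8, two neighbouring ring carbons. C6-C10 and C2-C8 are drawn double. C1 and C7 are joined to each other, and each holds one of the two hydrogens that move: H1 on C1, H7 on C7. In `[CH:13]#[C:3]Cl` a triple bond joins C3, which bears the chlorine, to C13, which bears a hydrogen of its own.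

H1-C13 and H7-C3 form; H1-C1 and C7-H7 break. H7 goes to the carbon that bears the chlorine, H1 to the other end of the triple bond. On the right of the arrow the ring of `C[c:6]1[cH:10][cH:1][cH:7][cH:2][c:8]1F` holds neither H1 nor H7, with the methyl group still on C6 and the fluorine on C8. In `[CH2:13]=[CH:3]Cl` a double bond joins C3 and C13, and the chlorine stays on C3.

What follows is electronic energy at B3LYP-D3(BJ)/def2-SVP in the gas phase, with each barrier counted from the complex of the two partners, wherever nothing else is named. The bond orders are of Wiberg's kind, in the IAO basis.

The atoms to watch are H1 and H7, with C13 and C3 as the carbons that take them up. In the calculation, the point at 6% of the stretch of the path in which the bonds change has an electronic energy at B3LYP-D3(BJ)/def2-SVP in the gas phase of 15.9 kcal/mol above the complex of the two partners, with 1.90 Å for H1-C13 (bond order 0.06), 1.94 Å for H7-C3 (0.05), 1.10 Å for H1-C1 (0.88), 1.10 Å for C7-H7 (0.89).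

Where does the transition state lie? The transition state is reached at 44% of the stretch of the path in which the bonds change.

How far have the bond changes come there? Judged by how far the bond changes have come at the transition state, 31% on average (under 40% early, over 60% late), the transition state is early; the per cent of the stretch says where it lies on the way, which is another measure.

How high is that point? The climb comes out as a barrier of 26.7 kcal/mol in electronic energy above the complex of the two partners at B3LYP-D3(BJ)/def2-SVP in the gas phase. Beside it stands a barrier of 35.9 kcal/mol in electronic energy above the complex of the two partners at ωB97M-V/def2-TZVP//B3LYP-D3(BJ)/def2-SVP in the gas phase.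

Do the two new bonds, H1-C13 and H7-C3, change together or one after the other? Along the path H7-C3 and H1-C13 change together.

And the two bonds that break, H1-C1 and C7-H7? Along the path C7-H7 and H1-C1 change together.

At which point of the stretch does each of the four reach half of its change? H1-C13 reaches half of its change at 53% of the stretch of the path in which the bonds change, and H7-C3 reaches half of its change at 52% of that stretch. Likewise, H1-C1 reaches half of its change at 52% of that stretch, and C7-H7 reaches half of its change at 51% of that stretch.

Then look once more at H1 and H7, and at the carbons that hold them. There, the point at 96% of the stretch of the path in which the bonds change has an electronic energy at B3LYP-D3(BJ)/def2-SVP in the gas phase of 32.8 kcal/mol below the complex of the two partners, with 1.09 Å for H1-C13 (bond order 0.90), 1.07 Å for H7-C3 (0.87), 1.97 Å for H1-C1 (0.04), 1.74 Å for C7-H7 (0.07).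

At 96% of that stretch the path is not yet at its end: the energy there lies 29.6 kcal/mol above the minimum at the product end of the path. The calculation gives a -62.4 kcal/mol reaction energy in electronic energy between the minima at the two ends of the path at B3LYP-D3(BJ)/def2-SVP in the gas phase.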